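A: Here is the step as drawn: `FC(F)(c1cccc(-n2nc[c:2](c2)[O-:4])c1)F.[Br:6][CH2:8]C=C>>c1c(cccc1-n1c[c:2](cn1)[O:4][CH2:8]C=C)C(F)(F)F.[Br-:6]`. O4 carries the formal negative charge and is bonded to C2, a ring carbon of the substrate. C8 is a methylene carbon with two hydrogens, bonded to Br6 and to the carbon-carbon double bond of the allyl group.

B: What stands around C2?

A: Both ring neighbours of C2 are carbons bearing one hydrogen each. The ring itself is five-membered, with two neighbouring nitrogens, and one of those nitrogens carries a benzene ring with a trifluoromethyl group.

B: Then which bonds have to change?

A: O4-C8 forms and C8-Br6 breaks, and bromine leaves as the bromide anion.

A: The drawing shows a substitution of halide by an aryloxide.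

B: That leaves several open questions. How long are the two bonds at the saddle point? How is O4 placed relative to C8 and Br6? How far has each bond changed there? Which partner gives electrons? What is the barrier?

A: Take the breaking bond in the reactant, as a reference.

B: How long is it?

A: The computation gives C8-Br6 measuring 1.98 Å at the reactant end of the path.

B: And the transition state, with its angle at C8?

A: The optimised structure shows an O4-C8 distance of 2.12 Å and C8-Br6 at 2.41 Å in the transition state, along with an angle O4-C8-Br6 of 166° in the transition structure.

B: What about the new bond in the product?

A: The product side has O4-C8 measuring 1.44 Å in the path's last minimum.

B: Now the bond orders, please.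

A: For these numbers, the charges and the Wiberg bond orders are from GFN2-xTB. The saddle point has O4-C8 with a bond order of 0.25 at the transition state and C8-Br6 with a bond order of 0.50.

B: The oxygen also remains bonded to the ring. What does O4-C2 look like in that same structure?

A: The computed structure has O4-C2 with a bond order of 1.31.

B: And which way does the charge go between the two partners?

A: The substrate has given up charge at the transition state, and the allyl bromide has taken up charge at the transition state.

B: That leaves the height. What does it come to?

A: For the energies, barriers count from the complex of both partners, in gas-phase free energy (low modes after Grimme, 298 K, 1 atm), save where noted. The origin of the energies and geometries is OrbMol v2, a neural network potential. This step has a 9.3 kcal/mol barrier. The path began from one initial conformer. The potential stands in for ωB97M-V with def2-TZVPD.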